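The 3-(trifluoromethyl)phenyl member: `FC(F)(F)c1cccc([CH2:6][OH:5])c1.C1CC1[CH:4]=[O:1]>>FC(F)(F)c1cccc([CH:6]=[O:5])c1.C1CC1[CH2:4][OH:1]`. The 1,3-dioxolan-2-yl member: `C1COC([CH2:6][OH:5])O1.C1CC1[CH:4]=[O:1]>>C1COC([CH:6]=[O:5])O1.C1CC1[CH2:4][OH:1]`. Read from left to right, both reactions drawn here are of one class: each is an uncatalysed transfer of two hydrogens from an alcohol to a carbonyl group.

What stays the same in both reactions is the carbonyl partner and the reacting core of the alcohol. The carbonyl partner, `[O:1]=[CH:4]C1CC1`, is cyclopropanecarbaldehyde: a cyclopropane ring carrying C4, which is double-bonded to O1 and bears one hydrogen. The alcohol is in each case a primary one: C6 carries H6, a second hydrogen and O5, and O5 carries H5. Two bonds break and two form, with the same labels in both members. H6 passes from C6 to C4: H6-C6 breaks and H6-C4 forms. H5 passes from O5 to O1: O5-H5 breaks and H5-O1 forms. C6-O5 rises to a double bond, and C4-O1 drops to a single bond.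

The one group that is changed is the substituent on C6, bonded directly to the atom that gives up H6. In the 3-(trifluoromethyl)phenyl member, the alcohol `[OH:5][CH2:6]c1cccc(C(F)(F)F)c1` has a benzene ring on C6, with the trifluoromethyl group meta to C6 on that ring. In the 1,3-dioxolan-2-yl member, the alcohol `[OH:5][CH2:6]C1OCCO1` has a five-membered ring on C6, and the ring carbon joined to C6 lies between the two ring oxygens. The products are the aldehyde `[O:5]=[CH:6]c1cccc(C(F)(F)F)c1` in the 3-(trifluoromethyl)phenyl member and the aldehyde `[O:5]=[CH:6]C1OCCO1` in the 1,3-dioxolan-2-yl member, each with C6 as its carbonyl carbon, and in both members the alcohol `[OH:1][CH2:4]C1CC1`, cyclopropylmethanol, in which C4 carries the former H6 and O1 carries the former H5.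

The kind of energy and the level stay the same throughout: electronic energy, at B3LYP-D3(BJ)/def2-SVP; the two barriers have the same kind of zero: the separated molecules; a gap is called only where it is larger than 1.0 kcal/mol; each structure is the one optimised in the gas phase, with the solvent model added by a single-point calculation. In the gas phase the calculation gives 18.6 kcal/mol for the 3-(trifluoromethyl)phenyl member and 23.1 kcal/mol for the 1,3-dioxolan-2-yl member; between the two lies a gap of 4.5 kcal/mol, the 3-(trifluoromethyl)phenyl member being the lower. The 3-(trifluoromethyl)phenyl member's barrier stands at 20.8 kcal/mol and the 1,3-dioxolan-2-yl member's at 24.6 kcal/mol in a conductor-like polarizable continuum model of acetonitrile, a gap of 3.8 kcal/mol with the 3-(trifluoromethyl)phenyl member as the lower. Between the gas phase and the conductor-like model of acetonitrile the two barriers move by +2.2 kcal/mol (the 3-(trifluoromethyl)phenyl member) and +1.5 kcal/mol (the 1,3-dioxolan-2-yl member); the 1,3-dioxolan-2-yl member's barrier less the 3-(trifluoromethyl)phenyl member's makes a gap of +4.5 kcal/mol before the change and of +3.8 kcal/mol after, a move of 0.7 kcal/mol. Among 271 counted pairs that 267 reactions of the class form, 2.4 kcal/mol is the median size of a barrier's move and 0.4 kcal/mol that of a gap's; eight of ten gaps move by 0.9 kcal/mol or less; where the gap is called in the gas phase, in 163 pairs, the order holds in the conductor-like model of acetonitrile in 133, turns in none and is too close to call in 30; this pair is among those counted. Should a further pair of this class come up, the gap in the gas phase stands for the gap in the conductor-like model of acetonitrile, give or take 0.9 kcal/mol in eight cases of ten; against a gap's 0.4 kcal/mol, a barrier's own median move is 2.4 kcal/mol: twice as much or more; these numbers leave aside how near the continuum model comes to the truth. This pair's own move of the gap, 0.7 kcal/mol, lies within the 0.9 kcal/mol that covers eight cases of ten; the 3-(trifluoromethyl)phenyl member has the lower barrier in the gas phase and in the conductor-like model of acetonitrile alike: the order holds.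

How often such an estimate holds was counted on some computed cases of the class; for further cases it may hold less often.

Outside that comparison, on the same geometries, the more reliable ωB97M-V/def2-TZVP gives gas-phase barriers of 27.8 kcal/mol for the 3-(trifluoromethyl)phenyl member and 31.8 kcal/mol for the 1,3-dioxolan-2-yl member.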